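Question: for the step `N[NH:4][C:2](=[O:6])/[CH:3]=[N:8]\O>>N[NH:4][N:8](O)[CH:3]=[C:2]=[O:6]`, how does the computed barrier differ from one level of theory to the next when the geometries are kept?

Answer. Start with the groups as drawn. In the reactant `N[NH:4][C:2](=[O:6])/[CH:3]=[N:8]\O`, C2 is a carbonyl carbon: it carries O6 by a double bond, the hydrazide nitrogen N4 on one side and C3 on the other. N4 bears one hydrogen and a terminal amino group. C3 bears one hydrogen and is doubly bonded to N8, which carries a hydroxyl group. In the product `N[NH:4][N:8](O)[CH:3]=[C:2]=[O:6]`, N4 with its amino group sits on N8, and the chain C3, C2, O6 is drawn with two cumulated double bonds.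

From this the bond changes can be read. N4-C2 breaks. N4-N8 forms. C2-C3 rises to a double bond, and C3-N8 drops to a single bond. The hydrazinyl group therefore migrates from the carbonyl carbon across C3 to the oxime nitrogen. At the saddle point the atoms N4, C2, C3 and N8 form a four-membered ring of reacting atoms, with O6 attached outside it.

The saddle point and the minima on both sides of it were optimised at B3LYP-D3(BJ)/def2-SVP; each further level is a single point on those geometries. Two things are open. By how much does each of the other levels shift the barrier? How high is the barrier at each of them?

One convention comes ahead of the energies: what follows is electronic energy at B3LYP-D3(BJ)/def2-SVP in the gas phase wherever nothing else is named, with each barrier counted from the minimum at the reactant end of the path.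

The shifts are taken with the neighbouring level of the same basis set at the head, then the two levels with the triple-zeta basis set. Set against B3LYP-D3(BJ)/def2-SVP, B3LYP/def2-SVP//B3LYP-D3(BJ)/def2-SVP moves the barrier, counted from the minimum at the reactant end of the path, by 0.1 kcal/mol, which counts as about the same, both in electronic energy in the gas phase. Set against B3LYP-D3(BJ)/def2-SVP, M06-2X/def2-TZVP//B3LYP-D3(BJ)/def2-SVP raises the barrier, counted from the minimum at the reactant end of the path, by 4.2 kcal/mol, both in electronic energy in the gas phase. Set against B3LYP-D3(BJ)/def2-SVP, ωB97M-V/def2-TZVP//B3LYP-D3(BJ)/def2-SVP raises the barrier, counted from the minimum at the reactant end of the path, by 2.0 kcal/mol, both in electronic energy in the gas phase.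

Now the barriers themselves, in the same order of levels: on the geometries optimised at B3LYP-D3(BJ)/def2-SVP, the saddle point's and those of the minima on both sides, the barrier in electronic energy above the minimum at the reactant end of the path in the gas phase comes to 81.1 kcal/mol at B3LYP-D3(BJ)/def2-SVP, 81.2 kcal/mol at B3LYP/def2-SVP, 85.3 kcal/mol at M06-2X/def2-TZVP and 83.1 kcal/mol at ωB97M-V/def2-TZVP.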